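Trust nothing but the drawing, and read that closely: `CC(C)C[N+:6](=[CH2:3])[C-:5](C#N)[C:2](C)=[O:8]>>CC(C)C[N:6]1[CH2:3][O:8][C:2](C)=[C:5]1C#N`. On the left, N6 bears a formal positive charge and has three carbon neighbours: the isobutyl group, the methylene end C3, joined to it by a double bond, and C5. C5 bears a formal negative charge, and the cyano group sits on it. Next to C5 stands C2, which carries a methyl group and is double-bonded to O8. So the atoms run in an open chain from C3 through N6, C5 and C2 to O8, with C3 at one end and O8 at the other.

On the right, the formal charges are gone. The molecule there holds a ring of five atoms. The one new bond is C3-O8. In the same step N6-C3 drops to a single bond, C5-C2 rises to a double bond and C2-O8 drops to a single bond. The cyano group stays on C5, the methyl group on C2 and the isobutyl group on N6. As drawn, from left to right, this step is a ring closure of an acyl azomethine ylide to a 4-oxazoline.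

A drawing holds no energies and no distances. A sceptic asks of every arrow what it costs, where its transition state lies, and where the atoms stand along the way. Each of these gets its own question below.

Here the level is B3LYP-D3(BJ)/def2-SVP in the gas phase, energies are told in electronic energy and a barrier is measured from the minimum at the reactant end of the path, save where something else is named. By bond order is meant the Wiberg bond order in the IAO basis.

How high is the barrier to forming C3-O8? The calculation finds a 10.5 kcal/mol barrier above the minimum at the reactant end of the path, in electronic energy at B3LYP-D3(BJ)/def2-SVP in the gas phase. The same climb comes out as an 8.8 kcal/mol barrier above the minimum at the reactant end of the path, in electronic energy at ωB97M-V/def2-TZVP//B3LYP-D3(BJ)/def2-SVP in the gas phase. The path has a single stage.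

A height still leaves the place open. Where does the transition state lie? The transition state comes at 49% of the stretch of the path in which the bonds change. Judged by how far the bond change has come at the transition state, 34% (under 40% early, over 60% late), the transition state is early; the per cent of the stretch says where it lies on the way, which is another measure.

Percentages mean little until atoms stand behind them. How far apart are C3 and O8 at that transition state? Once 49% of the stretch of the path in which the bonds change lies behind, the electronic energy at B3LYP-D3(BJ)/def2-SVP in the gas phase has come to 10.5 kcal/mol above the minimum at the reactant end of the path; C3-O8 measures 2.04 Å (bond order 0.37).

Where on the stretch is C3-O8 half changed? C3-O8 is half changed at 63% of the stretch of the path in which the bonds change.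

C3 and O8 remain the atoms to watch. How close do they stand at the tail of the stretch? Once 99% of the stretch of the path in which the bonds change lies behind, the electronic energy at B3LYP-D3(BJ)/def2-SVP in the gas phase has come to 0.2 kcal/mol above the minimum at the reactant end of the path; C3-O8 measures 1.52 Å (bond order 0.84). For the step as a whole, the computed result is a reaction energy that comes to -1.7 kcal/mol between the minima at the two ends of the path, in electronic energy at B3LYP-D3(BJ)/def2-SVP in the gas phase.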